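The drawing names every group that stands on or next to the reacting atoms: `C[C:1]#[N+:7][O-:3].C[C:5](C)=[N:2]C(F)(F)F>>C[C:1]1=[N:7][O:3][C:5](C)(C)[N:2]1C(F)(F)F`. In the first molecule, C1 carries a methyl group and is joined by a triple bond to N7, which bears a formal positive charge; O3 sits on N7 and bears the formal negative charge. In the second molecule, C5 carries two methyl groups and is joined by a double bond to N2, and N2 carries the trifluoromethyl group. C5 has no hydrogen on it, and neither does N2.

As drawn, from left to right, this step is a 1,3-dipolar cycloaddition of a nitrile oxide to an imine.

Reading across the arrow, C1-N2 forms and O3-C5 forms, while N2-C5 drops to a single bond. C1-N7 is drawn triple on the left and double on the right. The formal charges of the first molecule are gone from the drawing on the right, and the product is a five-membered ring. In that ring, C5 holds O3, N2 and both methyl groups, and N2 holds C1, C5 and the trifluoromethyl group.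

What the drawing leaves open is the energy along the path between these two structures. For the account that comes next, what follows is electronic energy at B3LYP-D3(BJ)/def2-SVP in the gas phase wherever nothing else is named, with each barrier counted from the complex of the two partners. The charges are IAO charges and the bond orders are of Wiberg's kind, in the IAO basis.

The atoms to watch are C1 with N2, and O3 with C5, the two pairs that become bonded. 2% into the stretch of the path in which the bonds change, the electronic energy at B3LYP-D3(BJ)/def2-SVP in the gas phase stands at 8.3 kcal/mol above the complex of the two partners; C1-N2 is 2.53 Å long (bond order 0.04), O3-C5 is 2.48 Å long (0.07).

Where does the transition state lie, and how high is the barrier? The transition state comes at 36% of the stretch of the path in which the bonds change. For its height the calculation finds a barrier of 16.6 kcal/mol in electronic energy above the complex of the two partners at B3LYP-D3(BJ)/def2-SVP in the gas phase. Beside it stands a barrier of 17.7 kcal/mol in electronic energy above the complex of the two partners at ωB97M-V/def2-TZVP//B3LYP-D3(BJ)/def2-SVP in the gas phase.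

How far have the bond changes come at the transition state? Judged by how far the bond changes have come at the transition state, 29% on average (under 40% early, over 60% late), the transition state is early; the per cent of the stretch says where it lies on the way, which is another measure.

C1-N2 and O3-C5 are the bonds to read once more, on the far side of the saddle point. 49% into the stretch of the path in which the bonds change, the electronic energy at B3LYP-D3(BJ)/def2-SVP in the gas phase stands at 14.0 kcal/mol above the complex of the two partners; C1-N2 is 1.94 Å long (bond order 0.51), O3-C5 is 2.04 Å long (0.40). At 49% of that stretch the path is not yet at its end: the energy there lies 43.8 kcal/mol above the minimum at the product end of the path. The step as a whole comes out with a -29.8 kcal/mol reaction energy in electronic energy between the minima at the two ends of the path at B3LYP-D3(BJ)/def2-SVP in the gas phase.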